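The forecaster could see the two structures, the bonds that change, the level and the medium. It could see no number of the calculation. The step as drawn is `C[CH:6]([C:9](N)=O)[CH:7]1C[CH2:4]1>>C/[CH:6]=[CH:7]\C[CH2:4][C:9](N)=O`.

On the left, C6 carries a methyl group, the amide carbon C9 and C7. C7 belongs to a three-membered ring with C4 and one further methylene carbon. C4-C9 forms, C6-C9 breaks and C7-C4 breaks, so the ring opens, and C6-C7 rises to a double bond.

How costly should such a shift be? The forecaster reasoned that C9 would have to bridge two centres through a four-centre arrangement, and that the orbital overlap would be poor. Opening of the ring should help as C7-C4 stretches. The forecaster expected the low-lying pi orbitals of the amide carbon to ease the passage of C9 as well. The methyl group on C6 should support the developing double bond. The forecaster concluded that one figure for the barrier would cover both the cost and the aids.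

And the look of the transition state? The forecaster pictured C9 roughly bridging C6 and C4. It thought the ring bond C7-C4 would be stretched yet still present. It thought the new bond C4-C9 would be still loose. The forecaster concluded that breaking and forming would be comparably advanced and that the transition state would be central.

Now the height of the barrier. What follows is electronic energy at ωB97M-V/def2-TZVP on geometries from B3LYP-D3(BJ)/def2-SVP in the gas phase wherever nothing else is named, with each barrier counted from the minimum at the reactant end of the path. On the geometries optimised at B3LYP-D3(BJ)/def2-SVP, the saddle point's and those of the minima on both sides, the barrier in electronic energy above the minimum at the reactant end of the path in the gas phase comes to 84.7 kcal/mol at B3LYP-D3(BJ)/def2-SVP, 84.9 kcal/mol at M06-2X/def2-TZVP and 83.7 kcal/mol at ωB97M-V/def2-TZVP. The blind forecast of 42.0 kcal/mol for the barrier in electronic energy above the minimum at the reactant end of the path at ωB97M-V/def2-TZVP//B3LYP-D3(BJ)/def2-SVP in the gas phase came out 41.7 kcal/mol too low. Across the whole step the calculation has a reaction energy of -5.5 kcal/mol in electronic energy between the minima at the two ends of the path at ωB97M-V/def2-TZVP//B3LYP-D3(BJ)/def2-SVP in the gas phase.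

What do the changing bonds measure at the saddle point, which carries a single imaginary frequency of 896i cm-1? The ring bond comes first in this account.

The optimised structures have C7-C4 measuring 1.51 Å at the reactant end of the path and C7-C4 measuring 1.94 Å at the transition state. The forecast of 2.05 Å for C7-C4 came out 0.11 Å too long, which counts as a hit.

Next comes the bond that forms. The computed geometries have C4-C9 measuring 1.53 Å at the product end of the path and C4-C9 measuring 1.87 Å at the transition state. The forecast of 2.25 Å for C4-C9 came out 0.38 Å too long.

There remains the bond that C9 gives up. Here the geometries have C6-C9 measuring 1.53 Å at the reactant end of the path and C6-C9 measuring 1.70 Å at the transition state.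

What remains is the look of the saddle point as a whole. Bond orders are Wiberg bond orders in the IAO basis and charges are IAO charges, at B3LYP-D3(BJ)/def2-SVP. The saddle point has a bond order of 0.58 for C4-C9 at the transition state, a bond order of 0.67 for C6-C9 and a bond order of 0.30 for C7-C4. Beside these stands a bond order of 1.15 for C6-C7. The charge on the ring carbon that opens stands at -0.12 e on C7 at the reactant end of the path and 0.06 e on C7 at the transition state. The path runs in one stage. C7-C4 has covered 70% of the way to its product bond order at the transition state, while C4-C9 has covered 61% of the way to its product bond order. C6-C9 has covered 28% of the way to its product bond order. The three forming and breaking bonds have made 53% of their change in bond order on average. The blind forecast that the transition state would be central holds: the transition state is central.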